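Bonds to make and break in `C[Se@@:4]([CH2:1][CH:9]=[CH2:8])=[O:7]>>C[Se:4][O:7][CH2:8][CH:9]=[CH2:1]`: C8-O7 has to form, and C1-Se4 has to break. As drawn, from left to right, this step is a [2,3]-sigmatropic rearrangement of an allylic sulfoxide or selenoxide (the Mislow-Evans type).

The reactant is a small open-chain selenoxide. Se4 carries three groups: a methyl group, the oxygen O7 on a drawn double bond, and an allyl chain attached through its methylene carbon C1. The chain runs C1, C9, C8, with the drawn double bond between C9 and C8, and C8 is the bare methylene end. Nothing but hydrogen sits on the chain carbons: C1 and C8 carry two hydrogens each, C9 carries one. The drawn structure marks a defined configuration at Se4.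

O7 stays bonded to Se4, and Se4-O7 drops to a single bond. C1-Se4 breaks, which takes the chain off selenium at C1. C8-O7 forms, which attaches the other end of the chain to the oxygen. Along the chain, C8-C9 drops to a single bond and C9-C1 rises to a double bond. The methyl group stays on Se4 throughout the step. At the saddle point the reacting atoms C1, C9, C8, O7 and Se4 form a ring of five atoms.

New in the product are the carbon-oxygen bond C8-O7 and the double bond C9-C1. Se4 now bears the methyl group and O7, C8 is a methylene carbon on oxygen, and C1 is the bare methylene end of the chain. Se4 carries no configuration mark as drawn.

The geometries come from B3LYP-D3(BJ)/def2-SVP; the barriers, electronic energies in the gas phase, count from the reactant at its lowest located minimum. The barrier of this step: 9.2 kcal/mol at B3LYP-D3(BJ)/def2-SVP; 17.5 kcal/mol at ωB97M-V/def2-TZVP; the move, +8.3 kcal/mol. Over 63 steps of the class, computed alike, that change has a median of +12.1 kcal/mol; its middle eight tenths run from +7.2 kcal/mol to +13.2 kcal/mol: this step lies inside that span. A next step of this class computed alike: its barrier at B3LYP-D3(BJ)/def2-SVP plus the class's median, give or take 4.9 kcal/mol, is what to expect at ωB97M-V/def2-TZVP: it held in eight of ten or more of these steps. For this step the sum is 21.3 kcal/mol and the barrier at ωB97M-V/def2-TZVP 17.5 kcal/mol: 3.8 kcal/mol apart, within the allowance; without the median added the miss is 8.3 kcal/mol; this step is itself among the 63 steps counted.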